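The forecaster's first thought, on seeing a three-atom unit set against a double bond, was that a ring would close in one go. Let us put the structures on the board before we follow that thought. Partner A is `[O-:8][N+:5]#[C:1]Cl`, which bears C1, N5 and O8, and partner B is `C[C:2](C)=[CH:4]Cl`, which bears C2 and C4. In the first molecule C1 carries a chlorine and is triply bonded to N5, which bears the formal positive charge, and O8 at the end bears the formal negative one. In the second molecule C2 carries two methyl groups, and C4 carries a chlorine and a hydrogen. As drawn, C1-C4 forms and O8-C2 forms, and the product `C[C:2]1(C)[O:8][N:5]=[C:1](Cl)[C@H:4]1Cl` is a ring of five atoms that holds O8, N5, C1, C4 and C2.

Now the reasoning from the structures alone. The forecaster reasoned that additions of this family should have low to moderate barriers. It reasoned that the two methyl groups on C2 and the chlorine on C4 would push the barrier upward from that of a plain terminal alkene. The forecaster thought the chlorine on C1 would make the three-atom molecule a less reactive one as well. On the geometry, the forecaster expected the carbon-carbon contact to be the shorter of the two at the saddle point. It expected the carbon-oxygen contact to be the longer one, since the methyl groups on C2 should stand in its way. The forecaster pictured both contacts as still long against their final values, and it pictured the alkene as only partly pyramidal and the three-atom unit as still close to linear. From that picture it guessed that the saddle point would lie early on the path.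

We turn to the calculation, and we begin with the geometry. The reacting atoms close a ring of five atoms at the saddle point, and the optimised structure has a single imaginary frequency of 411i cm-1. Within that motion, of the stretching of the two forming bonds in the imaginary mode, C1-C4 makes up 70%. The carbon-carbon contact is our opening question, and the optimised saddle point has C1-C4 measuring 2.26 Å at the transition state. On this distance, the forecast of 2.20 Å for C1-C4 was 0.06 Å too short, which counts as a hit. For scale, the finished ring has C1-C4 measuring 1.50 Å at the product end of the path.

Next we ask about the contact to oxygen. Here we find O8-C2 measuring 2.44 Å at the transition state. The forecast of 2.42 Å for O8-C2 was 0.02 Å too short, which counts as a hit. In the product the same pair of atoms appears as O8-C2 measuring 1.47 Å at the product end of the path.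

Now the height of the climb, and a word on conventions is due: unless something else is named, an energy here is an enthalpy at ωB97M-V/def2-TZVP on geometries from B3LYP-D3(BJ)/def2-SVP in the gas phase, and a barrier is counted from the separated molecules. It helps us to see what bending the two molecules costs, and the electronic distortion energy of partner A at B3LYP-D3(BJ)/def2-SVP in the gas phase, 14.4 kcal/mol, is larger than that of partner B, 4.8 kcal/mol. Against that cost stands an electronic interaction energy of -13.5 kcal/mol between the two distorted partners at the transition state at B3LYP-D3(BJ)/def2-SVP in the gas phase. Other functionals on the same geometry give us a spread to look at, among them a barrier in enthalpy above the separated molecules at B3LYP-D3(BJ)/def2-TZVP//B3LYP-D3(BJ)/def2-SVP in the gas phase that comes to 8.0 kcal/mol. Another of them yields a barrier in enthalpy above the separated molecules at M06-2X/def2-TZVP//B3LYP-D3(BJ)/def2-SVP in the gas phase that comes to 13.7 kcal/mol. Our reference method arrives at a barrier in enthalpy above the separated molecules at ωB97M-V/def2-TZVP//B3LYP-D3(BJ)/def2-SVP in the gas phase that comes to 10.5 kcal/mol. As to this number, the blind forecast of 15.0 kcal/mol for the barrier in enthalpy above the separated molecules at ωB97M-V/def2-TZVP//B3LYP-D3(BJ)/def2-SVP in the gas phase was 4.5 kcal/mol too high. The ring closure itself comes with a -58.4 kcal/mol reaction energy in enthalpy between the separate, relaxed molecules of the two sides at ωB97M-V/def2-TZVP//B3LYP-D3(BJ)/def2-SVP in the gas phase.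

What remains is how far the bonding has moved at the saddle point. A note on definitions comes with that question: the charges are IAO charges and the bond orders are of Wiberg's kind, in the IAO basis, at B3LYP-D3(BJ)/def2-SVP. For the two new bonds we read C1-C4 with a bond order of 0.25 at the transition state and O8-C2 with a bond order of 0.17. The bonds already present have moved as well, and we see C1-N5 with a bond order of 2.07 and C4-C2 with a bond order of 1.60. In terms of progress, on average the two forming bonds stand at 22% of their change in bond order. Where the saddle point sits on the path is then our closing question, and the blind forecast that the transition state would be early holds: the saddle point is early.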